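A: On seeing `CC(=O)O[C:4]([CH2:7][O:2][CH:5]=[CH2:6])=[CH2:1]`, the forecaster thought of a sigmatropic shift of an allyl vinyl ether. The allyl part is C1, C4 and C7. The vinyl ether part is O2, C5 and C6.

B: And the product is `CC(=O)O[C:4](=[CH2:7])[CH2:1][CH2:6][CH:5]=[O:2]`. What has to happen between the two drawings?

A: C6-C1 forms and O2-C7 breaks. C5-O2 rises to a double bond, and C7-C4 does the same. C6-C5 drops to a single bond, and so does C4-C1. The reacting atoms make a ring of six atoms at the transition state, and its shape is a chair.

B: Which substituent did the forecaster have to weigh?

A: Only the ester group on C4. The forecaster reasoned that its oxygen lone pair could stabilise partial positive character on the allyl fragment while the carbon-oxygen bond loosens. It therefore expected a barrier somewhat under that of an unsubstituted allyl vinyl ether.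

B: And the geometry of the saddle point?

A: The forecaster expected both partial bonds to be long, with the forming carbon-carbon bond the longer of the two. It reasoned that a strongly downhill reaction should pull the transition state toward the reactant side. It also thought that such shifts would be roughly balanced between making and breaking, so it judged the position to be central.

B: Then let us go through the calculation, geometry to begin with. How long is the new carbon-carbon contact?

A: The optimised saddle point has C6-C1 at 2.31 Å at the transition state, on the way to C6-C1 at 1.54 Å at the product end of the path. On that distance, the blind forecast of 2.28 Å for C6-C1 at the transition state is 0.03 Å shorter than the calculated value and counts as a hit.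

B: What about the ether bond that opens?

A: It starts as O2-C7 at 1.42 Å at the reactant end of the path, and the calculation finds O2-C7 at 1.90 Å at the transition state. The forecast of 1.94 Å for O2-C7 is 0.04 Å longer than the calculated value and counts as a hit.

B: Lengths are one measure. How far have the bond orders come?

A: A convention is needed here: charges are IAO charges and bond orders are Wiberg bond orders in the IAO basis, at B3LYP-D3(BJ)/def2-SVP. At the saddle point, C6-C1 has covered 33% of the way to its product bond order at the transition state, and O2-C7 has covered 52% of the way to its product bond order. The overall measure is that on average the two forming and breaking bonds stand at 42% of their change in bond order. As to where the saddle point lies along the change, the blind forecast that the transition state would be central holds: the transition state is central.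

B: That leaves the energy. How high is the climb?

A: For the bookkeeping, energies are given in electronic energy at ωB97M-V/def2-TZVP//B3LYP-D3(BJ)/def2-SVP in the gas phase, unless something else is named, and a barrier is counted from the minimum at the reactant end of the path. The computed path ends at a reaction energy of -19.8 kcal/mol in electronic energy between the minima at the two ends of the path at ωB97M-V/def2-TZVP//B3LYP-D3(BJ)/def2-SVP in the gas phase. The chair stands behind a 33.0 kcal/mol barrier in electronic energy above the minimum at the reactant end of the path at ωB97M-V/def2-TZVP//B3LYP-D3(BJ)/def2-SVP in the gas phase. For the height, the blind forecast of 27.5 kcal/mol for the barrier in electronic energy above the minimum at the reactant end of the path at ωB97M-V/def2-TZVP//B3LYP-D3(BJ)/def2-SVP in the gas phase lies 5.5 kcal/mol under the calculated value.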